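Look at the two structures side by side. The forecaster thought at once that reactant and product would be the same molecule with its atoms relabelled. You can read the structures yourself: the reactant is `CC[C:9]([CH2:6][CH2:8][CH:4]=[CH2:7])=[CH2:2]`, the product is `CC[C:9](=[CH2:6])[CH2:2][CH2:7][CH:4]=[CH2:8]`, and without labels both read `C=CCCC(=C)CC`.

What has to happen on paper? C8-C6 breaks. C7-C2 forms between the two methylene ends of the alkenes. C7-C4 drops to a single bond and C4-C8 rises to a double bond. On the other side C9-C2 drops to a single bond and C6-C9 rises to a double bond. The six atoms C2, C9, C6, C8, C4 and C7 make up the ring of reacting atoms, and the arrangement asked about is the boat. An ethyl group stands on C9.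

Where on the path would the saddle point lie? The forecaster reasoned that a change between identical molecules would have no driving force, so it expected a central transition state. The forecaster inferred that the two partial bonds should have the same length there. It also expected the boat to stretch both distances somewhat beyond those of a chair, and it guessed one common value for the two.

How high would the barrier be? The forecaster assumed that the ethyl group on C9 would matter only weakly. The forecaster reasoned that the boat, with its two allyl parts eclipsed, should lie well above the chair alternative. Its guess for the barrier was a chair value it thought typical with an added penalty for the boat.

Now to the calculation, geometry first. At the saddle point it gives C7-C2 at 2.18 Å and C8-C6 at 2.17 Å at the transition state, and a single imaginary frequency of 511i cm-1 belongs to this structure. How do the two bonds share that motion? Of the stretching of the two forming and breaking bonds in the imaginary mode, C7-C2 makes up 50%. For the bookkeeping of bonding, charges are IAO charges and bond orders are Wiberg bond orders in the IAO basis, at B3LYP-D3(BJ)/def2-SVP. The calculation gives a C7-C2 bond order of 0.43 at the transition state and a C8-C6 bond order of 0.44. Around the rest of the ring it finds a C4-C8 bond order of 1.46 and a C6-C9 bond order of 1.43. As a measure of progress, the two forming and breaking bonds have made 50% of their change in bond order on average. As for the course of the path, the path has a single stage.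

You now need an energy, and a convention for it: what follows is free energy (low modes after Grimme, 1 atm) at B3LYP-D3(BJ)/def2-TZVP on geometries from B3LYP-D3(BJ)/def2-SVP in the gas phase wherever nothing else is named, with each barrier counted from the reactant at its lowest located minimum. The calculation gives a 37.8 kcal/mol barrier in free energy (low modes after Grimme, 1 atm) above the reactant at its lowest located minimum at B3LYP-D3(BJ)/def2-TZVP//B3LYP-D3(BJ)/def2-SVP in the gas phase. Between the two sides it gives a reaction energy of 0.0 kcal/mol in free energy (low modes after Grimme, 1 atm) between the separate, relaxed molecules of the two sides at B3LYP-D3(BJ)/def2-TZVP//B3LYP-D3(BJ)/def2-SVP in the gas phase.

That leaves the guesses, one by one. On the place of the saddle point, the blind forecast that the transition state would be central holds: this is a central transition state. On the new bond, the blind forecast of 2.06 Å for C7-C2 at the transition state came out 0.12 Å too short, which counts as a hit. On the bond that is given up, the forecast of 2.06 Å for C8-C6 came out 0.11 Å too short, which counts as a hit. And on the height, the blind forecast of 45.0 kcal/mol for the barrier in free energy (low modes after Grimme, 1 atm) above the reactant at its lowest located minimum at B3LYP-D3(BJ)/def2-TZVP//B3LYP-D3(BJ)/def2-SVP in the gas phase came out 7.2 kcal/mol too high.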